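Begin with the drawing: `Fc1cccc([C:9]#[CH:2])c1.C[BH:3]C>>C[B:3](C)[C:9](c1cccc(F)c1)=[CH2:2]`. C9 is the inner alkyne carbon: it bears a phenyl ring with a fluorine meta to the alkyne, and C2 at the other end bears one hydrogen. B3 bears two methyl groups and H3, and nothing else. On the right B3 stands on C9, beside the ring, while C2 carries two hydrogens, its own and the former H3. C9-C2 is triple on the left and double on the right. The drawn changes are these: C9-B3 forms, C2-H3 forms, and B3-H3 breaks.

The step drawn here, read from left to right, is a hydroboration of an alkyne by a free monomeric borane, boron and hydrogen adding to one side over four centres.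

What does the drawing leave open? How high is the saddle point between these two ends, and what does "high" mean here, in which kind of energy and counted from where? Does the figure stay put when the kind of energy is changed, and when the level of theory is changed?

Here the level is ωB97M-V/def2-TZVP//B3LYP-D3(BJ)/def2-SVP in the gas phase, energies are told in electronic energy and a barrier is measured from the separated molecules, save where something else is named. The starting figure for this saddle point is a barrier of 3.5 kcal/mol at ωB97M-V/def2-TZVP//B3LYP-D3(BJ)/def2-SVP in the gas phase, in electronic energy, above the separated molecules.

What does the zero-point energy do to it? The step then has a barrier of 5.3 kcal/mol at ωB97M-V/def2-TZVP//B3LYP-D3(BJ)/def2-SVP in the gas phase, in electronic energy with zero-point energy, above the separated molecules. Next comes enthalpy: what does it make of the same saddle point? It comes out with a barrier of 4.4 kcal/mol at ωB97M-V/def2-TZVP//B3LYP-D3(BJ)/def2-SVP in the gas phase, in enthalpy, above the separated molecules. Free energy is the quantity a sceptic wants to see next, and here the answer is a barrier of 17.3 kcal/mol at ωB97M-V/def2-TZVP//B3LYP-D3(BJ)/def2-SVP in the gas phase, in free energy (harmonic, 1 atm), above the separated molecules. A careful reader asks whether that figure stays put. The same saddle point also shows a barrier of 18.0 kcal/mol at ωB97M-V/def2-TZVP//B3LYP-D3(BJ)/def2-SVP in the gas phase, in free energy (low modes after Grimme, 1 atm), above the separated molecules.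

The standard state says at what pressure or concentration each species is counted when a free energy is quoted. On the molar standard state, the harmonic figure becomes a barrier of 15.4 kcal/mol at ωB97M-V/def2-TZVP//B3LYP-D3(BJ)/def2-SVP in the gas phase, in free energy (harmonic, 1 M), above the separated molecules. The low-mode figure becomes a barrier of 16.1 kcal/mol at ωB97M-V/def2-TZVP//B3LYP-D3(BJ)/def2-SVP in the gas phase, in free energy (low modes after Grimme, 1 M), above the separated molecules.

Does the electronic figure depend on the functional? Keeping the structures of the saddle point and of the minima on both sides as B3LYP-D3(BJ)/def2-SVP gave them, the barrier in electronic energy above the separated molecules in the gas phase is 2.2 kcal/mol at B3LYP-D3(BJ)/def2-SVP, 3.7 kcal/mol at M06-2X/6-311+G(d,p), 3.9 kcal/mol at ωB97X-D/def2-TZVP and 3.5 kcal/mol at ωB97M-V/def2-TZVP. How large is each shift against the level of the geometry itself? Set against B3LYP-D3(BJ)/def2-SVP, M06-2X/6-311+G(d,p)//B3LYP-D3(BJ)/def2-SVP raises the barrier, counted from the separated molecules, by 1.5 kcal/mol; both barriers are in electronic energy in the gas phase. Next, set against B3LYP-D3(BJ)/def2-SVP, ωB97X-D/def2-TZVP//B3LYP-D3(BJ)/def2-SVP raises the barrier, counted from the separated molecules, by 1.7 kcal/mol; both barriers are in electronic energy in the gas phase.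

Where does the step lead? The step shows a reaction energy of -45.5 kcal/mol at B3LYP-D3(BJ)/def2-SVP in the gas phase, in electronic energy, between the minima at the two ends of the path. The step has a reaction energy of -44.2 kcal/mol at ωB97M-V/def2-TZVP//B3LYP-D3(BJ)/def2-SVP in the gas phase, in electronic energy, between the minima at the two ends of the path.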